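`COC(=O)[C:8]1=[CH:6][C@@H:3]2[C@H](C)[C@@H]([N+](=O)[O-])[C@H:9]1[O:5][C:4]2=O`

Notes to self: read the drawing, then walk the path. C8 carries the ester group and is double-bonded to C6, which bears one hydrogen and is joined to C3. C3 is a bridgehead: it holds the lactone carbonyl carbon C4 and the ring carbon with the methyl group. C9 is the other bridgehead: it holds the ring oxygen O5 and the ring carbon with the nitro group, and it is joined to C8. The carbon ring has six atoms, and a two-atom lactone bridge spans it.

The step as drawn: `COC(=O)[C:8]1=[CH:6][C@@H:3]2[C@H](C)[C@@H]([N+](=O)[O-])[C@H:9]1[O:5][C:4]2=O>>COC(=O)[C:8]1=[CH:9][C@H]([N+](=O)[O-])[C@@H](C)[CH:3]=[CH:6]1.O=[C:4]=[O:5]`.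

As drawn, from left to right, this step is a retro-Diels-Alder loss of carbon dioxide from the bicyclic adduct of a 2-pyrone and an alkene.

Comparing the two sides, C3-C4 breaks and C9-O5 breaks, which frees the bridge as carbon dioxide. Both of these bonds sit on bridgeheads. C3-C6 rises to a double bond, C8-C9 rises to a double bond, C6-C8 drops to a single bond, and O5-C4 rises to a double bond. The ester group, the nitro group and the methyl group stay on the carbon ring.

The bond orders are of Wiberg's kind, in the IAO basis. What follows is electronic energy at B3LYP-D3(BJ)/def2-SVP in the gas phase wherever nothing else is named, with each barrier counted from the minimum at the reactant end of the path.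

Look at C3-C4 and C9-O5: 3% into the stretch of the path in which the bonds change, the electronic energy at B3LYP-D3(BJ)/def2-SVP in the gas phase stands at 8.9 kcal/mol above the minimum at the reactant end of the path; C3-C4 is 1.54 Å long (bond order 0.91), C9-O5 is 1.60 Å long (0.82).

Where does the transition state lie? The transition state comes at 51% of the stretch of the path in which the bonds change. And its position judged by the bonds alone? Judged by how far the bond changes have come at the transition state, 54% on average (under 40% early, over 60% late), the transition state is central; the per cent of the stretch says where it lies on the way, which is another measure.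

How do C3-C4 and C9-O5 stand at that point? 51% into the stretch of the path in which the bonds change, the electronic energy at B3LYP-D3(BJ)/def2-SVP in the gas phase stands at 32.0 kcal/mol above the minimum at the reactant end of the path; C3-C4 is 1.83 Å long (bond order 0.55), C9-O5 is 2.11 Å long (0.30).

The climb comes out as a barrier of 32.0 kcal/mol in electronic energy above the minimum at the reactant end of the path at B3LYP-D3(BJ)/def2-SVP in the gas phase. Beside it stands a barrier of 38.8 kcal/mol in electronic energy above the minimum at the reactant end of the path at ωB97M-V/def2-TZVP//B3LYP-D3(BJ)/def2-SVP in the gas phase.

Along the path the bonds change in one stage.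

Do C3-C4 and C9-O5 change together or one after the other? Along the path C9-O5 changes before C3-C4.

At what point in the stretch does each of the two bonds reach half of its change? C9-O5 reaches half of its change at 40% of the stretch of the path in which the bonds change, and C3-C4 reaches half of its change at 56% of that stretch.

Keep an eye on C4 and O5, the pair that leaves. Back to C3-C4 and C9-O5: 99% into the stretch of the path in which the bonds change, the electronic energy at B3LYP-D3(BJ)/def2-SVP in the gas phase stands at 10.5 kcal/mol above the minimum at the reactant end of the path; C3-C4 is 2.39 Å long (bond order 0.08), C9-O5 is 2.43 Å long (0.03).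

At 99% of that stretch the path is not yet at its end: the energy there lies 20.4 kcal/mol above the minimum at the product end of the path. The step has a reaction energy of -9.9 kcal/mol in electronic energy between the minima at the two ends of the path at B3LYP-D3(BJ)/def2-SVP in the gas phase.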